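The bonds to be made and broken in this case are those between the labelled atoms of `C[C:5](=[CH2:6])[C:1](c1cccc([N+](=O)[O-])c1)=[N+:3]=[N-:8]>>C[C:5]1=[C:1](c2cccc([N+](=O)[O-])c2)[N:3]=[N:8][CH2:6]1`. The step drawn here, read from left to right, is a 1,5-electrocyclisation of a vinyldiazo compound to a 3H-pyrazole. One new bond forms, C6-N8, joining the terminal nitrogen of the diazo group to the methylene end of the alkene. No pair of atoms bonded in the reactant is unbonded in the product. In the drawing, C5-C1, a single bond in the reactant, rises to a double bond, and C6-C5, a double bond in the reactant, drops to a single bond. The carbon-nitrogen bond at C1 is drawn double in the reactant and single in the product.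

The reactant is a diazo compound in which N3 is bound to C1 and N8 stands at the end of the chain. N3 bears a formal positive charge and N8 a formal negative charge. Besides the diazo group, C1 carries a phenyl ring with a nitro group meta to C1, and it carries C5. C5 bears a methyl group, and C6 bears two hydrogens.

The product is a five-membered ring of three carbons and two adjacent nitrogens, with the aryl ring and the methyl group on neighbouring ring carbons. The two ring nitrogens are joined by a double bond and carry no formal charge. C6 is the one ring atom with no double bond.

The energies are electronic, in the gas phase; both levels are run on one set of geometries, from B3LYP-D3(BJ)/def2-SVP; by reaction energy is meant the difference between the reactant and the product, each at its lowest located minimum. This step's reaction energy is -13.1 kcal/mol at M06-2X/def2-TZVP and -16.9 kcal/mol at ωB97M-V/def2-TZVP, a shift of -3.8 kcal/mol. Within the class, over 97 counted steps, the shift has its median at -3.8 kcal/mol; -4.5 kcal/mol to -3.5 kcal/mol holds eight of ten; this step, one of those counted, lies inside that span. With a further step of this class in hand, take 3.8 kcal/mol off its reaction energy at M06-2X/def2-TZVP to estimate the one at ωB97M-V/def2-TZVP, give or take 0.7 kcal/mol, as far as that span reaches from the median; the margin is on the shift between the two levels alone, not on how accurate either level is. On this step -13.1 kcal/mol less 3.8 kcal/mol gives -16.9 kcal/mol, which is the value computed at ωB97M-V/def2-TZVP to the tenth.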